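`FC(F)(F)[C:7]#[N+:5][S-:8].CC(C)N(C)[C:2]#[N:1]>>CC(C)N(C)[c:2]1[s:8][n:5][c:7](C(F)(F)F)[n:1]1`

`FC(F)(F)[C:7]#[N+:5][S-:8].CCN(C)[C:2]#[N:1]>>CCN(C)[c:2]1[s:8][n:5][c:7](C(F)(F)F)[n:1]1`

The pair shown is made of two reactions of a single class: from left to right as drawn, a 1,3-dipolar cycloaddition of a nitrile sulfide to a cyano group each time.

Both the isopropyl member and the ethyl member start from the same nitrile sulfide, in which C7 carries a trifluoromethyl group and is triply bonded to N5, and N5 is bonded to S8. Its partner on the left-hand side of each reaction holds a cyano group, C2 triply bonded to N1, with C2 attached to an amino nitrogen that also bears a methyl group. The right-hand side of each reaction is one molecule, with a five-membered ring of C2, S8, N5, C7 and N1. This ring has two bonds that the left-hand side lacks: C7-N1 and S8-C2. The triple bonds of the left-hand side are gone: C7-N5 and N1-C2 stand in the product as ring bonds. The formal charges on N5 and S8 are absent from the ring. The one group that is changed is the third substituent on the amino nitrogen: an isopropyl group in the isopropyl member, an ethyl group in the ethyl member. On the left-hand side this nitrogen is bonded to the cyano carbon C2, and on the right-hand side to the same atom as a ring carbon. On both sides the changed group is attached to that nitrogen, next to C2 and one atom removed from the atoms whose bonds change.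

The reaction energies compared are electronic ones, from the single level B3LYP-D3(BJ)/def2-SVP; lower means more negative or less positive, and a lower member is named only where the two differ by more than 1.0 kcal/mol; the four numbers rest on the structures optimised in the gas phase; right-hand side less left-hand side, taken between the separate, relaxed molecules of the two sides: that is either member's reaction energy. The isopropyl member's reaction energy in the gas phase amounts to -69.1 kcal/mol, the ethyl member's to -70.3 kcal/mol; the two differ by 1.2 kcal/mol, with the ethyl member the lower. The reaction energies in a conductor-like polarizable continuum model of toluene are -68.0 kcal/mol (the isopropyl member) and -68.9 kcal/mol (the ethyl member): too close to call, the difference being 0.9 kcal/mol. The ethyl member's reaction energy less the isopropyl member's equals the energy of an exchange on paper, in which the ethyl member's reaction runs forwards and the isopropyl member's backwards. Putting the conductor-like model of toluene in place of the gas phase shifts the isopropyl member's reaction energy by +1.1 kcal/mol and the ethyl member's by +1.4 kcal/mol; the difference was -1.2 kcal/mol and becomes -0.9 kcal/mol: a change of 0.3 kcal/mol. Within the class (40 counted pairs from 30 reactions), the median sizes are 2.3 kcal/mol for the shift of a reaction energy and 0.7 kcal/mol for the change of a difference; in eight pairs out of ten the change stays at 1.6 kcal/mol or less; a lower member is named in the gas phase in 32 pairs; in the conductor-like model of toluene that member stays lower in 30, gives way in none, and the call is too close in 2; this pair is part of that count. For a pair of the class that was not counted, estimate the difference in the conductor-like model of toluene by the one in the gas phase; eight times out of ten the two lie within 1.6 kcal/mol; the ranking is kept in 30 of 32 ranked pairs; for a single reaction energy the median shift is 2.3 kcal/mol, two times the difference's 0.7 kcal/mol or more; the accuracy of the continuum model is not what these counts test. The rule, applied to this pair, misses by 0.3 kcal/mol, within the 1.6 kcal/mol allowed; in the gas phase the lower reaction energy belongs to the ethyl member; in the conductor-like model of toluene the call is too close.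

How often such an estimate holds was counted on some computed cases of the class; for further cases it may hold less often.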